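`CC(=O)c1ccc([C@H:4]2[CH2:6][C:5](=O)[O:9]2)cc1>>CC(=O)c1ccc([CH:4]=[CH2:6])cc1.O=[C:5]=[O:9]`

`CCC[C@H:4]1[CH2:6][C:5](=O)[O:9]1>>CCC[CH:4]=[CH2:6].O=[C:5]=[O:9]`

The two reactions drawn here belong to one class: read from left to right, each is a loss of carbon dioxide from a beta-lactone ([2+2] cycloreversion to an alkene).

The single change between the two structures is the group on C4: a 4-acetylphenyl group in the 4-acetylphenyl member, a propyl group in the propyl member. All else in the two reactants is drawn alike. Each is a four-membered ring of C4, C6, C5 and O9, in which C5 carries an exocyclic carbonyl oxygen, C6 is a methylene carbon, and C4 bears one hydrogen beside the varied group. In both reactions two ring bonds break, C6-C5 and C4-O9, and these stand opposite each other in the ring. C6-C4 rises to a double bond, and O9-C5 rises to a double bond. The varied group stands directly on C4, a reacting atom at one end of a breaking bond. In the 4-acetylphenyl member a benzene ring is joined to C4, with the acetyl group para to that junction; in the propyl member a straight three-carbon chain is joined to C4. C5, O9 and the carbonyl oxygen leave as carbon dioxide in both reactions. The other product is an alkene built on C4 and C6: for the 4-acetylphenyl member, a benzene ring with a vinyl group para to the acetyl group; for the propyl member, a five-carbon terminal alkene.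

Both members' barriers are counted from the reactant at its lowest located minimum; the barriers are given in electronic energy, in the gas phase; one set of geometries, from B3LYP-D3(BJ)/def2-SVP, serves both levels; gaps of 1.0 kcal/mol or less are left uncalled.

The 4-acetylphenyl member's barrier stands at 33.3 kcal/mol and the propyl member's at 36.0 kcal/mol at B3LYP-D3(BJ)/def2-SVP: the two lie 2.7 kcal/mol apart, and the 4-acetylphenyl member has the lower barrier.

At B3LYP-D3(BJ)/def2-TZVP one finds a barrier of 29.6 kcal/mol for the 4-acetylphenyl member and of 33.0 kcal/mol for the propyl member, a gap of 3.4 kcal/mol with the 4-acetylphenyl member as the lower.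

From B3LYP-D3(BJ)/def2-SVP to B3LYP-D3(BJ)/def2-TZVP the 4-acetylphenyl member's barrier moves by -3.7 kcal/mol and the propyl member's by -3.0 kcal/mol; taken as the propyl member's barrier less the 4-acetylphenyl member's, the gap is +2.7 kcal/mol at B3LYP-D3(BJ)/def2-SVP and +3.4 kcal/mol at B3LYP-D3(BJ)/def2-TZVP, a move of 0.7 kcal/mol.

Across 196 counted pairs of 106 reactions in this class, 3.4 kcal/mol is the median size of a barrier's move and 0.5 kcal/mol that of a gap's; eight of ten gaps move by 1.0 kcal/mol or less; taken over the 151 pairs whose gap is called at B3LYP-D3(BJ)/def2-SVP: the same order at B3LYP-D3(BJ)/def2-TZVP in 140, the other order in none, too close to call in 11; the class's count takes in this pair too.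

Turning to a further pair of the class, take the gap at B3LYP-D3(BJ)/def2-SVP as the estimate of the gap at B3LYP-D3(BJ)/def2-TZVP, usually to within 1.0 kcal/mol; a barrier by itself moves by 3.4 kcal/mol in the median, at least twice as far as a gap (0.5 kcal/mol); none of these numbers says how accurate either level is.

Worked on this pair: a move of 0.7 kcal/mol, within the allowance of 1.0 kcal/mol; the order of the two holds, with the 4-acetylphenyl member the lower at B3LYP-D3(BJ)/def2-SVP as at B3LYP-D3(BJ)/def2-TZVP.

How often such an estimate holds was counted on some computed cases of the class; for further cases it may hold less often.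

B3LYP-D3(BJ)/def2-TZVP puts the barriers too low: on the same geometries ωB97M-V/def2-TZVP gives 40.3 kcal/mol for the 4-acetylphenyl member and 40.5 kcal/mol for the propyl member. By those values the two barriers are too close to rank.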